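What do the structures themselves show? The reaction as drawn is `COCc1ccc[n:5]c1.C=CC[CH2:7][Cl:8]>>C=CC[CH2:7][n+:5]1cccc(COC)c1.[Cl-:8]`. The first molecule is a six-membered ring that carries a methoxymethyl group. N5 is a ring atom with a ring carbon on either side and bears no substituent of its own, and the carbon holding the methoxymethyl group stands one ring atom away from N5. In the second molecule, C7 is a methylene end carrying Cl8, and one further methylene separates C7 from a terminal carbon-carbon double bond. N5-C7 forms and C7-Cl8 breaks. Two neutral molecules go in; a cation with its charge on N5 and a chloride ion come out. As drawn, from left to right, this step is a Menshutkin-type alkylation of an azine at nitrogen by an alkyl halide.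

How high is the barrier? A sceptic asks two things before accepting any figure: which kind of energy, and counted from where? Take the convention of this text: what follows is electronic energy at ωB97M-V/def2-TZVP on geometries from B3LYP-D3(BJ)/ma-def2-SVP (with p functions on hydrogen) in a conductor-like polarizable continuum model of acetonitrile wherever nothing else is named, with each barrier counted from the separated molecules; the geometries were optimised in that medium too. On that footing the step has a 19.6 kcal/mol barrier in electronic energy above the separated molecules at ωB97M-V/def2-TZVP//B3LYP-D3(BJ)/ma-def2-SVP (with p functions on hydrogen) in a conductor-like polarizable continuum model of acetonitrile.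

What does zero-point energy do to this figure? With it included, the step has a 19.7 kcal/mol barrier in electronic energy with zero-point energy above the separated molecules at ωB97M-V/def2-TZVP//B3LYP-D3(BJ)/ma-def2-SVP (with p functions on hydrogen) in a conductor-like polarizable continuum model of acetonitrile. The enthalpy of activation is the difference in enthalpy between the saddle point and the starting molecules. Its value here is a 20.1 kcal/mol barrier in enthalpy above the separated molecules at ωB97M-V/def2-TZVP//B3LYP-D3(BJ)/ma-def2-SVP (with p functions on hydrogen) in a conductor-like polarizable continuum model of acetonitrile. Free energy comes next, and the calculation returns a 29.9 kcal/mol barrier in free energy (harmonic, 1 atm) above the separated molecules at ωB97M-V/def2-TZVP//B3LYP-D3(BJ)/ma-def2-SVP (with p functions on hydrogen) in a conductor-like polarizable continuum model of acetonitrile. Does the treatment of low modes matter? The Grimme treatment gives a 32.0 kcal/mol barrier in free energy (low modes after Grimme, 1 atm) above the separated molecules at ωB97M-V/def2-TZVP//B3LYP-D3(BJ)/ma-def2-SVP (with p functions on hydrogen) in a conductor-like polarizable continuum model of acetonitrile. And the standard state? Under the harmonic treatment the figure becomes a 28.0 kcal/mol barrier in free energy (harmonic, 1 M) above the separated molecules at ωB97M-V/def2-TZVP//B3LYP-D3(BJ)/ma-def2-SVP (with p functions on hydrogen) in a conductor-like polarizable continuum model of acetonitrile. Under the Grimme treatment it becomes a 30.1 kcal/mol barrier in free energy (low modes after Grimme, 1 M) above the separated molecules at ωB97M-V/def2-TZVP//B3LYP-D3(BJ)/ma-def2-SVP (with p functions on hydrogen) in a conductor-like polarizable continuum model of acetonitrile.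

From where else can the count start? The calculation then has a 22.9 kcal/mol barrier in electronic energy above the complex of the two partners at ωB97M-V/def2-TZVP//B3LYP-D3(BJ)/ma-def2-SVP (with p functions on hydrogen) in a conductor-like polarizable continuum model of acetonitrile. In free energy, the same starting point carries a 22.9 kcal/mol barrier in free energy (low modes after Grimme, 1 M) above the complex of the two partners at ωB97M-V/def2-TZVP//B3LYP-D3(BJ)/ma-def2-SVP (with p functions on hydrogen) in a conductor-like polarizable continuum model of acetonitrile. How far apart do the two zeros lie? Counted from the complex of the two partners the barrier in electronic energy at B3LYP-D3(BJ)/ma-def2-SVP (with p functions on hydrogen) in a conductor-like polarizable continuum model of acetonitrile is 4.4 kcal/mol higher than counted from the separated molecules. One caution: in a basis of this size each partner borrows the other's basis functions once the two are close, which lowers the complex and the transition state by a few kcal/mol against the separated molecules (basis-set superposition).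

Where does the step lead? The step shows a -23.7 kcal/mol reaction energy in electronic energy between the minima at the two ends of the path at B3LYP-D3(BJ)/ma-def2-SVP (with p functions on hydrogen) in a conductor-like polarizable continuum model of acetonitrile. The step also shows a -17.2 kcal/mol reaction energy in electronic energy between the minima at the two ends of the path at ωB97M-V/def2-TZVP//B3LYP-D3(BJ)/ma-def2-SVP (with p functions on hydrogen) in a conductor-like polarizable continuum model of acetonitrile.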